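`CC(C)(C)/[CH:9]=[N+:1](/C)[O-:4].C1[CH:2]=[CH:8]1`

Start with the ring in which the bonds change: at the saddle point the five reacting atoms C9, N1, O4, C8 and C2 stand in a ring, and the transition state is endo. Which molecules bring you those atoms? You can read them from the reaction as drawn: `CC(C)(C)/[CH:9]=[N+:1](/C)[O-:4].C1[CH:2]=[CH:8]1>>CC(C)(C)[C@@H:9]1[N:1](C)[O:4][C@H:8]2C[C@@H:2]12`. As drawn, from left to right, this step is a 1,3-dipolar cycloaddition of a nitrone to an alkene.

Take the nitrone. What does it hold at its reacting end? A chain of three atoms, C9, N1 and O4. C9 and N1 share a double bond, N1 and O4 a single one. N1 carries the formal positive charge, O4 the formal negative charge. And what sits on those atoms? C9 bears a tert-butyl group and one hydrogen, N1 bears a methyl group, and O4 bears nothing further.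

Now look at the alkene, cyclopropene. It is a ring of three carbons. C2 and C8 are joined by the double bond, each holds one hydrogen, and both are bonded to one methylene carbon, the third member of the ring. No other group stands on C2 or C8.

Which bonds change? Two bonds form, both between the two molecules. C9-C2 forms, joining the carbon with the tert-butyl group to one alkene carbon. O4-C8 forms, joining the oxygen to the other alkene carbon. Within the nitrone, C9-N1 drops to a single bond. Within the cyclopropene, C2-C8 drops to a single bond. No bond breaks in this step as drawn. N1-O4 is drawn single on both sides of the arrow.

What do you find on the right? One molecule, with no formal charge on it, and a new ring closed through N1, O4, C8, C2 and C9. That ring shares the C2-C8 bond with the three-membered ring, which still holds its methylene carbon. The tert-butyl group stands on C9, now a ring carbon bonded to C2, and the methyl group stands on N1, between C9 and O4.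

A bond's progress is the share made of its change in Wiberg bond order from end to end of the path; the energies, electronic, in the gas phase, at B3LYP-D3(BJ)/def2-SVP, count from the complex of the two partners. The barrier comes to 13.0 kcal/mol, the reaction energy to -46.0 kcal/mol. The saddle point has C9-C2 at 2.27 Å (bond order 0.29) and O4-C8 at 2.27 Å (bond order 0.26). 27%: so far, on the mean, the two forming bonds have come at the saddle point; over 415 steps of the class, computed alike, the median is 39%, and the middle eight tenths run from 30% to 42%: this step lies under the lower end of that span. Cut in two at their median reaction energy, -20.9 kcal/mol, these steps part so: the more downhill half has its saddle points at a median of 37%, the other half at 41%: in this class the bonds have come less far at the saddle points of the more downhill steps; this step is of the more downhill half. Taken class by class, 87 classes computed alike: the classes' saddle points lie at a median of 27% in the third with the most downhill median reaction energies (-107.9 kcal/mol to -31.5 kcal/mol), 39% in the middle third, 51% in the third at the uphill end (-9.5 kcal/mol to +39.7 kcal/mol); this step's class, at -20.9 kcal/mol, belongs to the middle third; for related steps textbooks know this direction, the more downhill the earlier the saddle point, as the Hammond postulate. Eight of ten or more of the steps of this step's class keep within 9 points of its median; allow for as much on a next step of the class; less far the more downhill that next step is.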